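Which bonds change in the step `Brc1cc[c:6]([O:5]/[CH:7]=[N:3]/c2ccccc2)cc1>>Brc1cc[c:6]([N:3](c2ccccc2)[CH:7]=[O:5])cc1`, and how high is its barrier? C6-N3 has to be made and C6-O5 has to be broken. The step drawn here, read from left to right, is a Chapman rearrangement.

The reactant is one open chain between two benzene rings. One ring carries a bromine atom, and C6 is the ring carbon opposite that bromine, in the para position. C6 is bonded to O5, O5 is bonded to C7, and C7 is bonded to N3 by a double bond. C7 carries one hydrogen, and its other neighbours are O5 and N3. N3 carries the second ring, an unsubstituted phenyl group, and has two neighbours in all. O5 also has two neighbours, C6 and C7. The reacting atoms form the chain C6, O5, C7, N3, with O5 and C7 between the two atoms that have to be joined. The bromine-bearing ring is the group that changes its partner: it leaves O5 and ends on N3. Both sides of the arrow hold the same atoms, neither side bears a formal charge, and no second reagent is drawn.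

In the product, a formamide, C6-N3 is the new bond, O5-C7 rises to a double bond and C7-N3 drops to a single bond. N3 now bears three carbon neighbours: C6, C7 and the phenyl group's ring carbon. O5 is bonded to C7 alone, and C7 keeps its hydrogen.

Both barriers are electronic energies in the gas phase, counted from the reactant at its lowest located minimum, on geometries from B3LYP-D3(BJ)/def2-SVP. -1.4 kcal/mol: by so much this step's barrier moves from B3LYP/def2-SVP, 45.9 kcal/mol, to B3LYP-D3(BJ)/def2-SVP, 44.5 kcal/mol. Among the 117 steps of its class computed alike the median move is -0.3 kcal/mol; between -1.6 kcal/mol and +0.2 kcal/mol lie eight of ten: this step lies inside that span. The class's median move, -0.3 kcal/mol, is small: what counts on a next step of this class computed alike is the allowance: the barrier at B3LYP/def2-SVP with the median added came within 1.3 kcal/mol of the barrier at B3LYP-D3(BJ)/def2-SVP in eight of ten or more of these steps. For this step too the sum came within the allowance: 45.6 kcal/mol, 1.1 kcal/mol from its barrier at B3LYP-D3(BJ)/def2-SVP; taken as it is, the barrier at B3LYP/def2-SVP misses that at B3LYP-D3(BJ)/def2-SVP by 1.4 kcal/mol; this step is itself among the 117 steps counted.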